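Let us begin with the drawing, so have it in front of you: `O=CC[Se:8]CC=O.C[C:3](=[O:2])[O:5][OH:9]>>O=CC[Se:8](CC=O)=[O:9].C[C:3]([OH:2])=[O:5]`. You have two partners here. On the left stands `O=CC[Se:8]CC=O`, where Se8 carries two identical arms, each a methylene group with an aldehyde group on its end. In `C[C:3](=[O:2])[O:5][OH:9]`, C3 bears a methyl group, a doubly bonded O2 and a singly bonded O5; O5 is joined to O9, and O9 carries H9. Notice that the selenium has carbon neighbours alone on the left of the arrow and an added oxygen neighbour on the right. On the right of the arrow you find `O=CC[Se:8](=[O:9])CC=O` and `C[C:3](=[O:5])[OH:2]`, with the selenium doubly bonded to O9 and with C3 bearing O2, which carries the former H9. As drawn, from left to right, this step is an oxidation of a selenide to the selenoxide by a peracid.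

Now read off the bonds. Se8-O9 forms and H9-O2 forms, while O9-H9 breaks and O9-O5 breaks. That makes two bonds that form and two that break. In the acid part, O5-C3 rises to a double bond and C3-O2 drops to a single bond. Keep your eye on O9 throughout: it is bonded to O5 and H9 on the left of the arrow and to Se8 alone on the right.

Now the conventions for all that comes. Here the level is B3LYP-D3(BJ)/def2-SVP in the gas phase, the energies are given in electronic energy and a barrier is counted from the complex of the two partners, unless something else is named. The bond orders are of Wiberg's kind, in the IAO basis and the charges are IAO charges.

Start with the atoms at the centre of the change, Se8, O9 and H9. At 2% of the stretch of the path in which the bonds change, the electronic energy at B3LYP-D3(BJ)/def2-SVP in the gas phase is 6.2 kcal/mol above the complex of the two partners, with Se8-O9 at 2.61 Å (bond order 0.09), H9-O2 at 1.80 Å (0.09), O9-H9 at 0.99 Å (0.75), O9-O5 at 1.47 Å (0.89).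

Where does the transition state lie? The transition state is reached at 42% of the stretch of the path in which the bonds change. Judged by how far the bond changes have come at the transition state, 27% on average (under 40% early, over 60% late), the transition state is early; the per cent of the stretch says where it lies on the way, which is another measure. How high is that point? The calculation gives a barrier that comes to 11.7 kcal/mol above the complex of the two partners, in electronic energy at B3LYP-D3(BJ)/def2-SVP in the gas phase. Beside it stands a barrier that comes to 20.1 kcal/mol above the complex of the two partners, in electronic energy at ωB97M-V/def2-TZVP//B3LYP-D3(BJ)/def2-SVP in the gas phase.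

Which has come further at the transition state, Se8-O9 or H9-O2? At the transition state, Se8-O9 is further along than H9-O2. And O9-O5 against O9-H9? At the transition state, O9-O5 is further along than O9-H9.

Do the bonds change together or one after the other? Along the path O9-O5 changes before O9-H9, and along the path O9-H9 lags behind Se8-O9. Along the path H9-O2 and O9-H9 change together. Along the path the bonds change in one stage. Where does H9 make its move between O9 and O2? O9-H9 has made half of its change by 87% of the stretch of the path in which the bonds change, and H9-O2 has made half of its change by 86% of that stretch.

Now look again at the same atoms, with O5 added: Se8, O9, O5 and H9. At 51% of the stretch of the path in which the bonds change, the electronic energy at B3LYP-D3(BJ)/def2-SVP in the gas phase is 11.4 kcal/mol above the complex of the two partners, with Se8-O9 at 2.15 Å (bond order 0.54), H9-O2 at 1.64 Å (0.16), O9-H9 at 1.01 Å (0.71), O9-O5 at 1.92 Å (0.41). The point at 51% of that stretch is not the path's end: its energy stands 47.7 kcal/mol above the minimum at the product end of the path. Overall you have a reaction energy that comes to -36.3 kcal/mol between the minima at the two ends of the path, in electronic energy at B3LYP-D3(BJ)/def2-SVP in the gas phase.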